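Let us stand at the board with `C[C:7](C)(N)[C:1]#[N:6]>>C[C:7](C)(N)[N+:6]#[C-:1]` and begin where the forecaster began. The forecaster thought of a shift of C7 across the cyano group. In the drawing, C7 carries two methyl groups and an amino group; the C7-C1 bond breaks, the C7-N6 bond forms, and nothing else in the skeleton is redrawn. The forecaster pictured a triangular arrangement in which C7 would hover over both ends of the cyano unit.

From there the forecaster reasoned that the migrating carbon would take on positive character while the cyano fragment would take on negative character. It reasoned that the two methyl groups and the amino group would feed electron density into C7, and that the lone pair on nitrogen would help in particular. The forecaster concluded that both partial bonds should be stretched beyond ordinary single-bond lengths, and that the breaking bond should be the longer of the two since carbon was thought to be the larger atom. For the energy, the forecaster argued that the intrinsic cost of such a shift would be offset in part by the substituents on C7. For the position, the forecaster assumed that the isonitrile would lie above the nitrile, so that the transition state should sit toward the product side.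

Now we go through what the calculation has, one item at a time, starting with geometry. We take the breaking bond as our starting point: the optimised reactant has C7-C1 measuring 1.49 Å at the reactant end of the path. At the saddle point we find C7-C1 measuring 2.37 Å at the transition state. On that distance, the forecast of 2.10 Å for C7-C1 was 0.27 Å too short.

Next we look at the other side of the triangle. The same structure shows C7-N6 measuring 2.45 Å, and the path ends with C7-N6 measuring 1.46 Å at the product end of the path. The blind forecast of 2.00 Å for C7-N6 at the transition state was 0.45 Å too short. The guess that the breaking bond would be the longer of the two does not hold: C7-N6 is the longer.

The saddle point itself is characterised by a single imaginary frequency of 228i cm-1. Within that motion, C7-C1 makes up 63% of the stretching of the two forming and breaking bonds in the imaginary mode.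

How high does this point lie? A word on conventions before we write anything in energy units: energies are given in electronic energy at ωB97M-V/def2-TZVP//B3LYP-D3(BJ)/def2-SVP in the gas phase, unless something else is named, and a barrier is counted from the minimum at the reactant end of the path. The climb from `CC(C)(N)C#N` comes out as a 45.6 kcal/mol barrier in electronic energy above the minimum at the reactant end of the path at ωB97M-V/def2-TZVP//B3LYP-D3(BJ)/def2-SVP in the gas phase. As to the height, the blind forecast of 46.0 kcal/mol for the barrier in electronic energy above the minimum at the reactant end of the path at ωB97M-V/def2-TZVP//B3LYP-D3(BJ)/def2-SVP in the gas phase was 0.4 kcal/mol too high, which counts as a hit. The step to `[C-]#[N+]C(C)(C)N` has a reaction energy in electronic energy between the minima at the two ends of the path at ωB97M-V/def2-TZVP//B3LYP-D3(BJ)/def2-SVP in the gas phase that comes to 15.4 kcal/mol.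

What remains is where along the path this saddle point sits, and for that we need bond orders. Let us fix the terms: by bond order is meant the Wiberg bond order in the IAO basis, by charge the IAO charge, at B3LYP-D3(BJ)/def2-SVP. The transition structure carries a bond order of 0.19 for C7-C1 at the transition state and a bond order of 0.14 for C7-N6. Expressed as progress, C7-C1 has made 83% of its change in bond order, whereas C7-N6 has made 13% of its change in bond order. We can write beside these that the two forming and breaking bonds have made 48% of their change in bond order on average. With regard to the position, the blind forecast that the transition state would be late does not hold: the transition state is central.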